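How high is the barrier of this step, and how far do its bonds to hydrogen stretch at the transition state?

Let us begin with what the forecaster had. It could see the structures, the bonds that change and the question asked. It could see no number from the calculation. So we begin as it did, from the drawing.

Here is the step: `CCc1ccccc1NC(=O)C[C@H]1C(=O)NCC[N@@H+:11]1[C@@:1](Oc1ccccc1)(OC(C)(C)C)[O-:5].c1cc[c:9](=[O:2])[nH:3]c1>>C1(NCC[N:11]([C@H]1CC(=O)Nc1c(cccc1)CC)[C@:1](Oc1ccccc1)([OH:5])OC(C)(C)C)=O.[OH:2][c:9]1cccc[n:3]1`

The drawing shows a proton relay via 2-pyridone which converts a zwitterionic tetrahedral adduct into the neutral form.

Read the left side slowly. N11 is a ring nitrogen with a positive formal charge, and it carries H11. It is bonded to C1, and C1 also carries the negatively charged O5, a phenoxy oxygen and a tert-butoxy oxygen. The pyridone holds H3 on its ring nitrogen N3, and O2 is doubly bonded to C9. On the right, O5 bears the former H3 and O2 bears the former H11, and neither product carries a formal charge. Two bonds form, O5-H3 and H11-O2. Two bonds break, N11-H11 and N3-H3.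

Now the forecaster's reasoning. The forecaster reasoned that the separated charges should be poorly stabilised in the gas phase. It reasoned that O5 should be a very strong base. It thought the ammonium proton should be quite acidic because N11 was bound to a carbon bearing three oxygens. The forecaster concluded that neutralising the charges should keep the barrier down.

For the geometry, it reasoned that H3 faced the stronger base and should move first. It thought that the pyridone would carry negative charge at the saddle point and that this charge should make O2 basic enough to pull H11 from N11. It expected N3-H3 to be clearly stretched at the saddle point. It expected N11-H11 to be only moderately stretched because that transfer should complete the step.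

Now the calculation.

OrbMol v2 (a neural network potential) yielded coordinates and energies.

Barriers start from the minimum on the reactant side, as gas-phase electronic energy; in that minimum the molecules form one complex.

For the step as a whole, the calculation returns a reaction energy of 0.4 kcal/mol between the two end minima, with the products still together as one complex. The climb to the saddle point comes out as a 6.7 kcal/mol barrier. The blind guess of 3.0 kcal/mol for the barrier proved 3.7 kcal/mol too low. The start is one located arrangement of the partners, in one conformer, which need not be the lowest.

Next, the two new bonds. The product has an O5-H3 length of 1.00 Å in the path's last minimum and H11-O2 at 1.00 Å in the path's last minimum. The saddle point shows O5-H3 at 1.15 Å at the saddle and H11-O2 at 1.47 Å in the transition state.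

The Wiberg bond orders are those of GFN2-xTB. The two new bonds show a bond order of 0.51 for O5-H3 at the transition state and a bond order of 0.20 for H11-O2. The two breaking bonds show a bond order of 0.69 for N11-H11 and a bond order of 0.35 for N3-H3. Among the other bonds, the computation returns a bond order of 1.13 for C1-O5, a bond order of 0.79 for N11-C1 and a bond order of 1.38 for O2-C9.

Now the stretching you asked about. The optimised reactant has N11-H11 of length 1.04 Å at the reactant end of the path and N3-H3 at 1.04 Å at the start of the path. On the ammonium side, the saddle point has N11-H11 measuring 1.11 Å in the transition structure. The forecast of 1.20 Å for N11-H11 ended up 0.09 Å too long. On the pyridone side, the saddle point has N3-H3 measuring 1.36 Å at the saddle point. The forecast of 1.40 Å for N3-H3 proved 0.04 Å too long. The potential imitates ωB97M-V in def2-TZVPD. To match DFT on steps of this kind, the energy of the saddle point was lowered by three tenths of a kcal/mol. Zero-point energy is left out of the electronic energies, while a hydrogen moves in this step.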